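Groups at the reacting atoms, straight off the drawing: `CC(C)/[CH:4]=[S+:3]/[O-:7].C[C:9](C)=[CH:1]C=O>>CC(C)[C@@H:4]1[S:3][O:7][C:9](C)(C)[C@@H:1]1C=O`. C4 carries an isopropyl group and one hydrogen and is double-bonded to S3; S3 holds the formal plus charge and is singly bonded to O7, which holds the formal minus charge. In the other molecule, C9 carries two methyl groups, and C1 carries one hydrogen and a formyl group, so the aldehyde carbon sits right next to a reacting atom. The step drawn here, read from left to right, is a 1,3-dipolar cycloaddition of a sulfine (a thiocarbonyl oxide) to an alkene.

The sulfine brings the three atoms C4, S3 and O7; the aldehyde brings its two alkene carbons, C1 and C9. Note which ends pair up: C4 bonds to C1, the carbon with the formyl group, and O7 bonds to C9, the carbon with the two methyl groups. So two bonds form, C4-C1 and O7-C9. C4-S3 drops to a single bond, and C1-C9 drops to a single bond. S3-O7 is drawn single on both sides of the arrow. The formyl group is drawn unchanged across the reaction. The transition state is endo, with the formyl group s-trans to the C1-C9 double bond, and its reacting atoms form a ring of five atoms.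

The product, `CC(C)[C@@H:4]1[S:3][O:7][C:9](C)(C)[C@@H:1]1C=O`, holds a new five-membered ring with sulfur and oxygen as neighbours, and it carries no formal charges. C9 now bears O7 and its two methyl groups, C4 bears the isopropyl group, and C1 bears the formyl group. C4 and C1 are drawn as defined stereocentres.

Counted from the separated molecules: electronic energies, gas phase, geometries from B3LYP-D3(BJ)/def2-SVP throughout. This step's barrier reads 3.0 kcal/mol at B3LYP-D3(BJ)/def2-SVP and 12.1 kcal/mol at B3LYP-D3(BJ)/def2-TZVP, a move by +9.1 kcal/mol. In its class, 423 steps computed alike, the same change comes to +9.3 kcal/mol in the median and to between +7.8 kcal/mol and +11.0 kcal/mol in eight of ten: this step lies inside that span. A next step of this class computed alike: its barrier at B3LYP-D3(BJ)/def2-SVP plus the class's median, give or take 1.7 kcal/mol, is what to expect at B3LYP-D3(BJ)/def2-TZVP: it held in eight of ten or more of these steps. For this step too the sum came within the allowance: 12.3 kcal/mol, 0.2 kcal/mol from its barrier at B3LYP-D3(BJ)/def2-TZVP.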